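Start with the groups on the labelled carbons in `FC(F)(F)[C:3](=[CH2:1])/[CH:9]=[CH:8]/CCC/[CH:2]=[CH:6]/C(F)(F)F>>FC(F)(F)[C:3]1=[CH:9][C@H:8]2CCC[C@H:2]2[C@H:6](C(F)(F)F)[CH2:1]1`. C3 carries a trifluoromethyl group, and C1, joined to it by a double bond, is a bare methylene end. C3 is also joined by a single bond to C9, and C9 is double-bonded to C8, so C1, C3, C9 and C8 make up a diene with the trifluoromethyl group on an inner carbon. C9 and C8 each hold one hydrogen. From C8 a chain of three methylene groups runs to C2. C2 is double-bonded to C6, and C6 carries the second trifluoromethyl group, so this end of the molecule is the two-carbon half of a Diels-Alder reaction. One molecule holds both halves, linked by that chain.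

Which ends meet? The product as drawn has C1 bonded to C6 and C8 bonded to C2. Walk round from C1 through C3, C9, C8, C2 and C6 and back to C1: that is a six-membered ring with one double bond, between C3 and C9. The three methylene groups, with C8 and C2, make a five-membered ring, and the two rings share C8 and C2. The trifluoromethyl group on C3 stays on the ring double bond. The one on C6 now stands on a saturated ring carbon, next to C1 and C2. C1 keeps its two hydrogens as a ring methylene, and C8, C2 and C6 are stereocentres in the product. How high is the pass from the open chain to these two rings?

No structure was relaxed in a solvent: each number there rests on single points at the gas-phase geometries and is set against the gas phase; energies are electronic, at B3LYP-D3(BJ)/def2-SVP, the barrier counted from the minimum at the reactant end of the path; 0.5 kcal/mol or less counts as about the same. For this ring closure the calculation finds a barrier of 18.7 kcal/mol in the gas phase. The conductor-like model raises the barrier by 0.1 kcal/mol in acetonitrile and leaves it unchanged to the tenth of a kcal/mol in toluene: both count as about the same as in the gas phase. SMD lowers the barrier by 0.1 kcal/mol in acetonitrile and leaves it unchanged to the tenth of a kcal/mol in toluene: both count as about the same as in the gas phase. The conductor-like model and SMD lie within 0.5 kcal/mol of each other in the barrier, for each solvent. Charges are IAO charges. The labelled atoms are the ring carbons C1, C3, C9, C8, C2 and C6 as drawn: C1-C6 and C8-C2 are the new bonds, C3-C9 rises to a double bond, and C1-C3, C9-C8 and C6-C2 each drop to a single bond. Signs aside, the labelled atoms bear about as much charge at the transition state as at the reactant end of the path. In every 100 steps computed alike whose labelled atoms bear about as much charge, signs aside, at the transition state, acetonitrile in the conductor-like model lowers the barrier in 47, raises it in 18 and leaves it about the same in 35: this step belongs to the 35 with about the same barrier; in SMD acetonitrile leaves this step's barrier about the same.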